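`C/[N:6]=[C:2](\c1ccccn1)[O:7][c:4]1ccccc1`

We start at the board with the atoms around the reacting centre. N6 carries a methyl group and is double-bonded to C2. C2 also carries a pyridyl ring and is single-bonded to O7. O7 holds a phenyl ring through C4. Between C4 and N6 stand O7 and C2.

We write the step out: `C/[N:6]=[C:2](\c1ccccn1)[O:7][c:4]1ccccc1>>C[N:6]([C:2](c1ccccn1)=[O:7])[c:4]1ccccc1`.

As drawn, from left to right, this step is a Chapman rearrangement.

Reading the two sides against each other, we see the phenyl ring leave oxygen for nitrogen, while the methyl group and the pyridyl ring stay where they are. C4-N6 forms and C4-O7 breaks. In the drawing, C2-N6 drops to a single bond and O7-C2 rises to a double bond.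

That leaves us with three questions. How high is the saddle point that carries the phenyl ring across? What energy separates the two sides? And how far do these two numbers differ from one level to another?

The saddle point and the minima on both sides were optimised at B3LYP-D3(BJ)/def2-SVP in the gas phase. Every other level we take up is a single point on those optimised structures.

Energies are given in electronic energy at B3LYP-D3(BJ)/def2-SVP in the gas phase, unless something else is named, and a barrier is counted from the reactant at its lowest located minimum.

For the step itself, the calculation gives a barrier of 39.1 kcal/mol in electronic energy above the reactant at its lowest located minimum at B3LYP-D3(BJ)/def2-SVP in the gas phase. The balance between the two sides comes out as a -21.3 kcal/mol reaction energy in electronic energy between the separate, relaxed molecules of the two sides at B3LYP-D3(BJ)/def2-SVP in the gas phase.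

We stay with the same basis set for the next level. Here the step has a barrier of 38.9 kcal/mol in electronic energy above the reactant at its lowest located minimum at B3LYP/def2-SVP//B3LYP-D3(BJ)/def2-SVP in the gas phase. Between its two sides we write down a -18.4 kcal/mol reaction energy in electronic energy between the separate, relaxed molecules of the two sides at B3LYP/def2-SVP//B3LYP-D3(BJ)/def2-SVP in the gas phase.

Set against B3LYP-D3(BJ)/def2-SVP, B3LYP/def2-SVP//B3LYP-D3(BJ)/def2-SVP moves the barrier, counted from the reactant at its lowest located minimum, by 0.2 kcal/mol, which counts as about the same, both in electronic energy in the gas phase.

Two levels remain on our board, each with a basis set of its own. The next single point yields a barrier of 42.2 kcal/mol in electronic energy above the reactant at its lowest located minimum at M06-2X/def2-TZVP//B3LYP-D3(BJ)/def2-SVP in the gas phase. For the two sides we note a -19.1 kcal/mol reaction energy in electronic energy between the separate, relaxed molecules of the two sides at M06-2X/def2-TZVP//B3LYP-D3(BJ)/def2-SVP in the gas phase.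

Set against B3LYP-D3(BJ)/def2-SVP, M06-2X/def2-TZVP//B3LYP-D3(BJ)/def2-SVP raises the barrier, counted from the reactant at its lowest located minimum, by 3.1 kcal/mol, both in electronic energy in the gas phase.

The last name on the board brings a barrier of 39.0 kcal/mol in electronic energy above the reactant at its lowest located minimum at ωB97X-D/6-311+G(d,p)//B3LYP-D3(BJ)/def2-SVP in the gas phase. Beside it we put a -23.0 kcal/mol reaction energy in electronic energy between the separate, relaxed molecules of the two sides at ωB97X-D/6-311+G(d,p)//B3LYP-D3(BJ)/def2-SVP in the gas phase.

Set against B3LYP-D3(BJ)/def2-SVP, ωB97X-D/6-311+G(d,p)//B3LYP-D3(BJ)/def2-SVP moves the barrier, counted from the reactant at its lowest located minimum, by 0.1 kcal/mol, which counts as about the same, both in electronic energy in the gas phase.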